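The bonds to be made and broken are read from `CN(C)C(=O)[C:4]1=[CH:5][C@H:6](C)[S:8](=O)(=O)[CH2:9]1>>CN(C)C(=O)[C:4](/[CH:5]=[CH:6]\C)=[CH2:9].O=[S:8]=O`: C6-S8 and C9-S8 break, C6-C5 and C4-C9 each rise to a double bond, and C5-C4 drops to a single bond. The step drawn here, read from left to right, is a cheletropic loss of sulfur dioxide from a 3-sulfolene to a diene. The reactant is a five-membered ring of four carbon atoms and one sulfur atom, running C4, C5, C6, S8, C9 and back to C4. Its one carbon-carbon double bond lies between C4 and C5. C4 carries the dimethylamide group, joined through the carbonyl carbon, and has no hydrogen; C5 carries one hydrogen. C6 is a stereocentre with one hydrogen and a methyl group. S8 carries two oxygen atoms, each drawn with a double bond. C9 is a methylene carbon that links S8 to C4. The ring carbons bonded to sulfur are thus C6 and C9, and these are the two carbons that part from it. The methyl group, the dimethylamide group and the two oxygen atoms keep their bonds as drawn, and no hydrogen moves. The step gives two molecules. One is sulfur dioxide, made up of S8 and its two oxygen atoms. The other is an open-chain diene with its double bonds at C4-C9 and C6-C5: C9 is a methylene end, C4 bears the dimethylamide group, and C6 bears the methyl group and one hydrogen and is no longer a stereocentre. As drawn, C4 and the methyl group stand cis across C6-C5. Counted from the reactant at its lowest located minimum: electronic energies, gas phase, geometries from B3LYP-D3(BJ)/def2-SVP throughout. Between B3LYP-D3(BJ)/def2-SVP and ωB97M-V/def2-TZVP this step's barrier moves by +15.6 kcal/mol: from 22.3 kcal/mol to 37.9 kcal/mol. For that change the class's median is +14.2 kcal/mol over 477 steps computed alike; eight of ten lie between +13.2 kcal/mol and +15.4 kcal/mol; this step lies over the upper end of that span. The barrier at B3LYP-D3(BJ)/def2-SVP with the class's median added came within 1.2 kcal/mol of the barrier at ωB97M-V/def2-TZVP in eight of ten or more of these steps: allow for as much on a next step of the class. On this step itself 22.3 kcal/mol with the median added gives 36.5 kcal/mol, 1.4 kcal/mol from the 37.9 kcal/mol at ωB97M-V/def2-TZVP: outside that allowance.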